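What happens in `[C@H]1(C[C@H]2[C@H](C2)N1C([C@H]1[N:7](CCC1)CCC[CH2:9][Br:2])=O)C#N>>C1[CH2:9][N+:7]2(CC1)CCC[C@H]2C(=O)N1[C@H](C#N)C[C@@H]2C[C@H]12.[Br-:2]`? The forecaster thought first of N7 attacking C9 from the back and expelling bromide. In kind, the step is a displacement of bromide by an amine of the same chain, which closes a ring. The bond N7-C9 forms and C9-Br2 breaks. The reactant is neutral; the products are a cation and bromide.

How costly should that be? The forecaster reasoned that separating charge would be the main cost in the gas phase. It reasoned that bromide would be a good leaving group. The forecaster thought that attraction within the close ion pair would offset part of the cost. The forecaster judged that the chain would allow a reasonably good backside approach at a small cost. It thought that N7 should be a fairly nucleophilic amine, slightly deactivated by the neighbouring amide carbonyl. The forecaster concluded that the proximity of the two ends would help and that the separating charges would remain the main price.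

What should the two bonds look like at the transition state? The forecaster reasoned that the cost of separating charge would call for a well-stretched carbon-bromine bond there. It expected the new nitrogen-carbon bond to be substantially formed.

How high is the barrier? OrbMol v2 (a neural network potential) yielded both geometries and energies. The scale is gas-phase electronic energy, from the minimum at the start of the path. For this step the calculation yields a barrier that comes to 23.5 kcal/mol. The blind forecast of 22.0 kcal/mol for the barrier lies 1.5 kcal/mol under the calculated value. The path was followed from one initial conformer.

And the energy of the whole step? The same computation returns a reaction energy of -7.1 kcal/mol from the first minimum to the last, the products lying together as an ion pair.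

What do the bonds look like at the saddle point? The bond orders are Wiberg values, computed with GFN2-xTB. The optimised structure carries a C9-Br2 bond order of 0.52 in the transition structure and an N7-C9 bond order of 0.36.

Which distances belong to these bonds? For the bond to bromine, C9-Br2 at 1.96 Å at the reactant end stands beside C9-Br2 measuring 2.52 Å at the saddle point. The guess of 2.55 Å for C9-Br2 is 0.03 Å longer than the calculated value.

The new bond remains. Its computed geometry has N7-C9 of length 1.51 Å at the end of the path and N7-C9 at 1.99 Å in the transition structure. The forecast of 2.05 Å for N7-C9 is 0.06 Å longer than the calculated value. The potential imitates ωB97M-V with def2-TZVPD.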